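`c1ccc([C:6]#[N+:8][CH2-:7])cc1.Fc1c(F)c(F)c([C:5]#[CH:9])c(F)c1F>>Fc1c(F)c(F)c([C:5]2=[CH:9][CH2:7][N:8]=[C:6]2c2ccccc2)c(F)c1F`

`[CH:6]#[N+:8][CH2-:7].Fc1c(F)c(F)c([C:5]#[CH:9])c(F)c1F>>Fc1c(F)c(F)c([C:5]2=[CH:9][CH2:7][N:8]=[CH:6]2)c(F)c1F`

The two reactions drawn here belong to one class: read from left to right, each is a 1,3-dipolar cycloaddition of a nitrile ylide to an alkyne.

The single change between the two structures is the group on C6: the phenyl member carries a phenyl ring there, the hydrogen member a hydrogen atom. In each member the ylide is a chain of three atoms, C6, N8 and C7. N8 bears the formal positive charge, and C7, a methylene carbon, bears the formal negative one. The alkyne is the same molecule in both members: a benzene ring with five fluorine atoms, whose remaining ring position holds C5. C5 is triply bonded to C9, and C9 ends the chain with one hydrogen atom.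

Two bonds form, in both members alike: C6-C5 and C7-C9. Neither reaction is drawn with a bond that breaks outright; C5-C9, a triple bond in the alkyne, stands as a double bond in the product, as does C6-N8, a triple bond in the ylide. The varied group therefore sits directly on a reacting atom, one that gains a bond to C5.

Each product holds a five-membered ring with one nitrogen atom. Around that ring run C5, C9, C7, N8 and C6, and the ring's second double bond joins carbon to nitrogen. C7 is a methylene carbon in the ring, C5 carries the fluorinated ring, and C6 keeps its group.

The energies at both levels rest on the geometries optimised at B3LYP-D3(BJ)/def2-SVP; at 1.0 kcal/mol or less a gap counts as too close to call; a barrier means, for both members, the height above the separated molecules; the barriers are told in electronic energy, in the gas phase.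

At M06-2X/def2-TZVP one finds a barrier of 3.2 kcal/mol for the phenyl member and of 7.0 kcal/mol for the hydrogen member: the phenyl member has the lower one, by 3.8 kcal/mol.

At ωB97M-V/def2-TZVP, the phenyl member has a barrier of 4.1 kcal/mol and the hydrogen member one of 6.7 kcal/mol: the phenyl member has the lower one, by 2.6 kcal/mol.

Between M06-2X/def2-TZVP and ωB97M-V/def2-TZVP the two barriers move by +0.9 kcal/mol (the phenyl member) and -0.3 kcal/mol (the hydrogen member); the gap, the hydrogen member's barrier less the phenyl member's, goes from +3.8 kcal/mol to +2.6 kcal/mol: a move of 1.2 kcal/mol.

Taking the counted pairs of the class together, 173 pairs of 185 reactions, the median size of a barrier's move is 0.4 kcal/mol, that of a gap's move 0.2 kcal/mol; 0.3 kcal/mol or less holds for eight of ten gaps; where the gap is called at M06-2X/def2-TZVP, in 101 pairs, the order holds at ωB97M-V/def2-TZVP in 97, turns in none and is too close to call in 4; this pair is among those counted.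

Should a further pair of this class come up, the gap at M06-2X/def2-TZVP carries over to ωB97M-V/def2-TZVP as it is, within 0.3 kcal/mol in eight cases of ten; the barriers themselves move at least twice as far: 0.4 kcal/mol in the median against 0.2 kcal/mol; these numbers are on the change of level alone, not on how true either level is.

With 1.2 kcal/mol, the move of this pair's gap lies beyond the 0.3 kcal/mol that eight of ten keep; the pair's order holds: the phenyl member has the lower barrier at M06-2X/def2-TZVP and at ωB97M-V/def2-TZVP.

How often such an estimate holds was counted on some computed cases of the class; for further cases it may hold less often.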